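Read the drawing with care: `[H]/N=[C:3](/C[NH:5]C)[C:4]#N>>[H]/N=[CH:3]/C[N:5](C)[C:4]#N`. On the left, C3 carries the imine nitrogen, the cyano group through C4, and a methylene carbon. That methylene carbon is joined to N5, which also bears a methyl group and H5. On the right, the cyano group stands on N5 through C4, and the former H5 stands on C3. C3-H5 and N5-C4 form; N5-H5 and C3-C4 break.

The forecaster reasoned that the lone pair of N5 would reach for the electrophilic carbon C4 as C3-C4 stretched. It reasoned that this would leave H5 acidic and C3 basic, so that the hydrogen would cross in a second, later motion. The forecaster concluded that N5-C4 would change before N5-H5, in two distinct stages through a single transition state. With the heavy atoms moving and the hydrogen beginning to move, the transition state should sit central. The forecaster reasoned that four bonds reorganizing with charge separation would set the height of the barrier.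

Now the test, taking none of this on trust. What follows is electronic energy at B3LYP-D3(BJ)/def2-SVP in the gas phase wherever nothing else is named, with each barrier counted from the minimum at the reactant end of the path. By bond order is meant the Wiberg bond order in the IAO basis, by charge the IAO charge.

At the middle of the stretch, how much of C3-C4 is left, and has N5 taken hold of C4? At 50% of the stretch of the path in which the bonds change the electronic energy at B3LYP-D3(BJ)/def2-SVP in the gas phase is 81.2 kcal/mol above the minimum at the reactant end of the path, with C3-H5 at 2.48 Å (bond order 0.01), N5-C4 at 1.54 Å (0.76), N5-H5 at 1.03 Å (0.86), C3-C4 at 2.28 Å (0.39).

Where does the transition state lie? The transition state lies at 82% of the stretch of the path in which the bonds change.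

And which atom holds H5 at that saddle? At 82% of the stretch of the path in which the bonds change the electronic energy at B3LYP-D3(BJ)/def2-SVP in the gas phase is 94.1 kcal/mol above the minimum at the reactant end of the path, with C3-H5 at 2.09 Å (bond order 0.11), N5-C4 at 1.41 Å (0.99), N5-H5 at 1.07 Å (0.70), C3-C4 at 2.73 Å (0.08). At 82% of that stretch the path is not yet at its end: the energy there lies 91.2 kcal/mol above the minimum at the product end of the path. The calculation gives a reaction energy of 2.9 kcal/mol in electronic energy between the minima at the two ends of the path at B3LYP-D3(BJ)/def2-SVP in the gas phase.

In which order do the two bonds at N5 change? The blind forecast that N5-C4 would change before N5-H5 along the path holds: along the path N5-H5 lags behind N5-C4. How far apart do those two bonds lie on the stretch? N5-C4 reaches half of its change at 36% of the stretch of the path in which the bonds change, and N5-H5 reaches half of its change at 90% of that stretch.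

And where does C3-C4 stand against the hydrogen's departure? Along the path C3-C4 changes before N5-H5.

Does H5 leave N5 apart from its arrival on C3? Along the path N5-H5 and C3-H5 change together.

Is the path cut into stages at all? The blind forecast that the path would run in two stages does not hold: along the path the bonds change in one stage.

Judged by the four bond orders, what is the position of the transition state? The blind forecast that the transition state would be central holds: the four forming and breaking bonds have made 53% of their change in bond order at the transition state, on average: by that measure (under 40% early, over 60% late) it is central; where it lies on the way, in per cent of the stretch, is another measure.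

How high is the saddle, then? The calculation gives a barrier in electronic energy above the minimum at the reactant end of the path at ωB97M-V/def2-TZVP//B3LYP-D3(BJ)/def2-SVP in the gas phase that comes to 92.2 kcal/mol, beside a barrier in electronic energy above the minimum at the reactant end of the path at B3LYP-D3(BJ)/def2-SVP in the gas phase that comes to 94.1 kcal/mol. The blind forecast of 47.0 kcal/mol for the barrier in electronic energy above the minimum at the reactant end of the path at B3LYP-D3(BJ)/def2-SVP in the gas phase came out 47.1 kcal/mol too low.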